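Question: what separates the two paths by which the cyanate `C=C[C@H](OC#N)c1ccc(C(C)=O)cc1` rearranges to an isocyanate, one ending in the E-alkene and the other in the Z-alkene?

Both paths start from this one structure and make and break the same bonds; what differs is the geometry of the new alkene. The E-alkene path is drawn as `CC(=O)c1ccc([C@H:6]([CH:7]=[CH2:3])[O:2][C:8]#[N:1])cc1>>CC(=O)c1ccc(/[CH:6]=[CH:7]/[CH2:3][N:1]=[C:8]=[O:2])cc1`, and the Z-alkene path as `CC(=O)c1ccc([C@H:6]([CH:7]=[CH2:3])[O:2][C:8]#[N:1])cc1>>CC(=O)c1ccc(/[CH:6]=[CH:7]\[CH2:3][N:1]=[C:8]=[O:2])cc1`.

Reading the labels, C6 in the reactant carries the aryl ring, O2 and C7, while C7 and C3 form a terminal double bond. O2 is joined to C8, and C8 is triply bonded to N1. The aryl ring also carries an acetyl group, and no bond of that group changes as drawn. On each path N1-C3 forms and O2-C6 breaks. Along the chain, C6-C7 rises to a double bond and C7-C3 drops to a single bond. In the cyano unit, C8-O2 rises to a double bond, and N1-C8, triple as drawn in the reactant, ends as a double bond. The cyano unit thus moves from one end of the chain of C6, C7 and C3 to the other, and its point of attachment changes from oxygen to nitrogen. In both products C3 carries N1, and C8 stands between N1 and O2. The aryl ring and the methylene carbon C3 stand trans across the new double bond in `CC(=O)c1ccc(/[CH:6]=[CH:7]/[CH2:3][N:1]=[C:8]=[O:2])cc1` and cis in `CC(=O)c1ccc(/[CH:6]=[CH:7]\[CH2:3][N:1]=[C:8]=[O:2])cc1`. On both paths the reacting atoms N1, C8, O2, C6, C7 and C3 form a ring of six atoms at the transition state.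

Three things are open. Which of the two bonds has come further at each transition state? Where on the path does each transition state stand? Which path has the lower barrier, and by how much?

For the progress of the bonds, the charges are IAO charges and the bond orders are of Wiberg's kind, in the IAO basis, at B3LYP-D3(BJ)/def2-SVP. Take the E-alkene path first: at the E-alkene transition state, N1-C3 is less advanced than O2-C6. On the Z-alkene path, the calculation finds that O2-C6 is further along than N1-C3 at the Z-alkene transition state. As for the position of the saddle point, the transition state is early in both paths.

Now to the heights of the two barriers: unless the sentence names something else, read every energy as electronic energy at ωB97M-V/def2-TZVP on geometries from B3LYP-D3(BJ)/def2-SVP in the gas phase and every barrier as measured from the reactant at its lowest located minimum. Both paths share the reactant, and going from the Z-alkene path to the E-alkene path lowers the barrier in electronic energy above the reactant at its lowest located minimum at ωB97M-V/def2-TZVP//B3LYP-D3(BJ)/def2-SVP in the gas phase by 2.9 kcal/mol, from 18.1 kcal/mol to 15.2 kcal/mol. On these two barriers, the E-alkene path is favoured over the Z-alkene path, of the paths computed.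

What sets the two transition states apart? Placed next to each other, the two paths are about the same in the mean share of their change in bond order that the two forming and breaking bonds have made, the charge on N1, the charge on O2, the charge on C6, the charge on C3 and the synchronicity, all at the transition state.

The two products differ in their alkene geometry alone. How do their energies stand against the shared reactant? In the calculation, the reaction energy in electronic energy between the reactant and the product, each at its lowest located minimum at ωB97M-V/def2-TZVP//B3LYP-D3(BJ)/def2-SVP in the gas phase on the Z-alkene path, -27.6 kcal/mol, is higher than that on the E-alkene path, -29.1 kcal/mol.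

A second pair of barriers comes from the geometry calculations themselves: the barrier in electronic energy above the reactant at its lowest located minimum at B3LYP-D3(BJ)/def2-SVP in the gas phase on the Z-alkene path, 12.3 kcal/mol, is higher than that on the E-alkene path, 9.7 kcal/mol.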